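`Cl/[CH:8]=[CH:3]/[CH:4]=[CH2:1].CC[C:2](C=O)=[CH2:7]`

Six atoms make up the ring in which the bonds change at the saddle point, C1, C4, C3, C8, C7 and C2, in the step `Cl/[CH:8]=[CH:3]/[CH:4]=[CH2:1].CC[C:2](C=O)=[CH2:7]>>CC[C@@:2]1(C=O)[CH2:1][CH:4]=[CH:3][C@@H:8](Cl)[CH2:7]1`.

The step drawn here, read from left to right, is a Diels-Alder reaction.

Reading the two partners: in `[CH2:1]=[CH:4]/[CH:3]=[CH:8]/Cl` the chain runs C1, C4, C3, C8, with a methylene end at C1 and the chlorine on C8. In `[CH2:7]=[C:2](C=O)CC` the double bond is C2-C7, with a methylene end at C7, while C2 carries the ethyl group and the formyl group. Two bonds form, C1-C2 and C8-C7. C4-C3 rises to a double bond. C1-C4 drops to a single bond, and so do C3-C8 and C2-C7. The product `CC[C@@:2]1(C=O)[CH2:1][CH:4]=[CH:3][C@@H:8](Cl)[CH2:7]1` is a ring of six carbons, with the ethyl and formyl groups both on C2 and the chlorine on C8.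

The saddle point is exo, with formyl as the reference group, and s-cis, the oxygen of the carbonyl group on C2 lying on the same side of its bond to C2 as the double bond C2-C7. It and the minima on both sides were optimised at B3LYP-D3(BJ)/def2-SVP. Every other level here is a single point on those geometries.

So, for my later self, the open questions: what does moving to PBE0-D3(BJ)/def2-SVP do to the barrier of this one saddle point? What does moving to ωB97M-V/def2-TZVP do? And how high is the barrier at each of the three?

What follows is electronic energy at B3LYP-D3(BJ)/def2-SVP in the gas phase, with each barrier counted from the separated molecules, wherever nothing else is named.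

The level that keeps the basis set of the geometry comes up next. Set against B3LYP-D3(BJ)/def2-SVP, PBE0-D3(BJ)/def2-SVP//B3LYP-D3(BJ)/def2-SVP lowers the barrier, counted from the separated molecules, by 1.5 kcal/mol; both barriers are in electronic energy in the gas phase.

Now the level with the other functional and the other basis set. Set against B3LYP-D3(BJ)/def2-SVP, ωB97M-V/def2-TZVP//B3LYP-D3(BJ)/def2-SVP raises the barrier, counted from the separated molecules, by 6.9 kcal/mol; both barriers are in electronic energy in the gas phase.

Next, the barriers themselves, in the same order of levels. The barrier in electronic energy above the separated molecules in the gas phase, always with the saddle point and the minima on both sides as optimised at B3LYP-D3(BJ)/def2-SVP, comes to 13.4 kcal/mol at B3LYP-D3(BJ)/def2-SVP, 11.9 kcal/mol at PBE0-D3(BJ)/def2-SVP and 20.3 kcal/mol at ωB97M-V/def2-TZVP.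

Last, the two ends of the path: what separates `C=C/C=C/Cl` and `C=C(C=O)CC` from `CC[C@@]1(C=O)CC=C[C@@H](Cl)C1`? The calculation gives a -41.8 kcal/mol reaction energy at B3LYP-D3(BJ)/def2-SVP in the gas phase, in electronic energy, between the separate, relaxed molecules of the two sides. Next comes a -51.4 kcal/mol reaction energy at PBE0-D3(BJ)/def2-SVP//B3LYP-D3(BJ)/def2-SVP in the gas phase, in electronic energy, between the separate, relaxed molecules of the two sides, and then a -44.0 kcal/mol reaction energy at ωB97M-V/def2-TZVP//B3LYP-D3(BJ)/def2-SVP in the gas phase, in electronic energy, between the separate, relaxed molecules of the two sides.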